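Student: Which atoms in this step change their bonds, and what stands on them?

Tutor: Let us read that off the drawing, one side at a time: `CC[NH+:4](CC)[BH3-:3].C[C:2](C(F)(F)F)=[O:9]>>CC[N:4](CC)[BH2:3].C[C@@H:2](C(F)(F)F)[OH:9]`. As drawn, from left to right, this step is a transfer of two hydrogens from an amine borane to a carbonyl group.

Begin on the left with the amine borane. N4 carries two ethyl groups, B3 and H4, and the drawing gives this nitrogen a formal positive charge. B3 has a formal negative charge and carries three hydrogens, and H3 is the one of them that takes part in the change. The second molecule on the left is a ketone. Its carbonyl carbon C2 carries a methyl group, a trifluoromethyl group and, by a double bond, the oxygen O9.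

The right side holds two neutral molecules: an aminoborane from the amine borane and a secondary alcohol from the ketone. On this side H3-C2 is a new bond, and so is H4-O9, which makes O9 the hydroxyl oxygen of the alcohol. B3-H3 is gone, and B3 is drawn with two hydrogens. H4-N4 is gone as well, and N4 is drawn with no hydrogen. C2-O9 drops to a single bond. The formal charges on N4 and B3 are absent from the product drawing. C2 is drawn with one definite configuration in the alcohol.

Each reaction energy is the difference between the separate, relaxed molecules of the two sides: what the product side has, less what the reactant side has; a single level serves throughout, B3LYP-D3(BJ)/def2-SVP in the gas phase, for geometries and harmonic frequencies too; throughout this class two molecules become two others; free energies are for ideal gases at 298.15 K, each species at 1 atm. This step has an electronic reaction energy of -25.1 kcal/mol; in free energy it stands at -22.3 kcal/mol: a correction of +2.8 kcal/mol. By itself the entropy term is +1.5 kcal/mol: no molecule is gained or lost, so little free motion is traded for vibration or back; zero-point energy and thermal enthalpy make up the other +1.3 kcal/mol of the correction. Class aside, over 2,071 computed steps in which two molecules become two others, none larger than 23 non-hydrogen atoms, around a median of +1.9 kcal/mol, four in five of the corrections lie from +0.1 kcal/mol to +3.7 kcal/mol; a step of an unknown class can go by this: add 1.9 kcal/mol to its electronic reaction energy, give or take 1.8 kcal/mol. A step run backwards has the opposite correction, though, so that estimate holds only for steps like those counted. Set apart as this class, 296 counted steps show a median correction of +2.2 kcal/mol, with +1.1 kcal/mol to +2.9 kcal/mol for four in five; this step lies inside that range. The finer rule puts the reaction energy in free energy of a further step of the class at its electronic reaction energy plus 2.2 kcal/mol, margin 1.1 kcal/mol (how far that range reaches from its median); the margins told here describe the correction's spread, not the reaction energy's accuracy. For this step the count of molecules alone leads to -23.2 kcal/mol, the calculation to -22.3 kcal/mol: a gap of 0.9 kcal/mol, inside the count's margin of 1.8 kcal/mol. By the class's median, -25.1 kcal/mol plus 2.2 kcal/mol, the estimate for this step is -22.9 kcal/mol: a gap of 0.6 kcal/mol to the computed -22.3 kcal/mol, inside the class's margin of 1.1 kcal/mol; on this step the class's rule is the closer of the two.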